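Let us start with what is drawn on the board. The dipole `CC[C:6]#[N+:8][N-:4]C` carries an ethyl group on C6 and a methyl group on N4, with N8 between the two ends. The partner `N#C[C:3]#[C:7]C#N` is an alkyne whose two carbons, C3 and C7, each bear a cyano group. Two bonds form: C6-C3 forms and N4-C7 forms, so a ring closes, and we arrive at `CC[c:6]1[n:8][n:4](C)[c:7](C#N)[c:3]1C#N`. The ring of the product has five members as drawn.

What would one say without a computer? The forecaster reasoned that the two cyano groups should push the alkyne's empty orbital down, and that the alkyl-bearing dipole should have a high filled orbital. It reasoned that the gap between these orbitals would be small, so the barrier should be low. The forecaster thought the symmetric alkyne would raise no question of orientation, and that the dipole would need to bend only slightly. For the reaction energy, the forecaster argued that two pi bonds would be traded for two sigma bonds. It expected the cyclic conjugation of the new ring and the high energy content of the dipole to make the step strongly exothermic.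

Now we need numbers, and first a convention: what follows is electronic energy at ωB97M-V/def2-TZVP on geometries from B3LYP-D3(BJ)/def2-SVP in the gas phase wherever nothing else is named, with each barrier counted from the separated molecules. At the saddle point the calculation finds a -4.8 kcal/mol barrier in electronic energy above the separated molecules at ωB97M-V/def2-TZVP//B3LYP-D3(BJ)/def2-SVP in the gas phase. On that height, the blind forecast of 6.0 kcal/mol for the barrier in electronic energy above the separated molecules at ωB97M-V/def2-TZVP//B3LYP-D3(BJ)/def2-SVP in the gas phase came out 10.8 kcal/mol too high. Across the whole step we get a reaction energy of -121.6 kcal/mol in electronic energy between the separate, relaxed molecules of the two sides at ωB97M-V/def2-TZVP//B3LYP-D3(BJ)/def2-SVP in the gas phase. The blind forecast of -88.0 kcal/mol for the reaction energy in electronic energy between the separate, relaxed molecules of the two sides at ωB97M-V/def2-TZVP//B3LYP-D3(BJ)/def2-SVP in the gas phase came out 33.6 kcal/mol too high.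

The same saddle point can be quoted in other kinds of energy, and we walk through them in turn. With the vibrations at rest included, going from electronic energy to electronic energy with zero-point energy at B3LYP-D3(BJ)/def2-SVP in the gas phase moves the barrier, counted from the separated molecules, by 0.9 kcal/mol, which counts as about the same. With the thermal terms included, going from electronic energy to enthalpy at B3LYP-D3(BJ)/def2-SVP in the gas phase moves the barrier, counted from the separated molecules, by 0.4 kcal/mol, which counts as about the same.

The free energy of activation is the difference in free energy between the saddle point and the chosen starting point, thermal and entropic terms included.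

For this quantity, going from electronic energy to free energy (harmonic, 1 atm) at B3LYP-D3(BJ)/def2-SVP in the gas phase raises the barrier, counted from the separated molecules, by 12.0 kcal/mol, which leaves us with a 7.1 kcal/mol barrier in free energy (harmonic, 1 atm) above the separated molecules at ωB97M-V/def2-TZVP//B3LYP-D3(BJ)/def2-SVP in the gas phase. Treating the soft vibrations differently, we read a 7.6 kcal/mol barrier in free energy (low modes after Grimme, 1 atm) above the separated molecules at ωB97M-V/def2-TZVP//B3LYP-D3(BJ)/def2-SVP in the gas phase. Changing the standard state as well, we write down a 5.7 kcal/mol barrier in free energy (low modes after Grimme, 1 M) above the separated molecules at ωB97M-V/def2-TZVP//B3LYP-D3(BJ)/def2-SVP in the gas phase.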